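`[Cl:8][C:3][Cl:5].FC(F)(F)C[C:2]#[CH:9]`

On the left of the drawing, two chlorine atoms, Cl8 and Cl5, sit on C3 of dichlorocarbene, `[Cl:8][C:3][Cl:5]`, and C3 carries nothing else. The partner, `FC(F)(F)C[C:2]#[CH:9]`, is a terminal alkyne: its end carbon C9 bears a hydrogen, and its inner carbon C2 bears a methylene group, which in turn bears a trifluoromethyl group. The full step as drawn is `[Cl:8][C:3][Cl:5].FC(F)(F)C[C:2]#[CH:9]>>FC(F)(F)C[C:2]1=[CH:9][C@:3]1([Cl:8])[Cl:5]`. As drawn, from left to right, this step is an addition of a singlet carbene to an alkyne (a cyclopropene forms). The carbene brings one carbon to the new bonds, C3, and the alkyne brings two, C2 and C9. On the product side stands one molecule, `FC(F)(F)C[C:2]1=[CH:9][C@:3]1([Cl:8])[Cl:5]`. Two bonds are new there: C3-C9 forms and C3-C2 forms. No bond between two atoms is gone. The triple bond C9-C2 drops to a double bond, and that double bond lies inside the new three-membered ring of C2, C9 and C3. C3 holds two bonds on the left and four on the right. The two ends of the alkyne differ, yet C3 bonds to both of them, so only one ring can close. Throughout this class two molecules become one; geometries, harmonic frequencies and energies are all computed at B3LYP-D3(BJ)/def2-SVP in the gas phase; a reaction energy here is the product side's energy less the reactant side's, taken between the separate, relaxed molecules of the two sides. This step's reaction energy: -71.7 kcal/mol in electronic energy, -68.2 kcal/mol with zero-point energy; the correction is +3.5 kcal/mol. Joining two molecules into one turns part of their free motion into vibrations; each vibration holds zero-point energy even at absolute zero, and the product side carries more of that energy. Whatever the class, over 22,029 computed steps in which two molecules become one, the largest with 28 non-hydrogen atoms, around a median of +4.5 kcal/mol, four in five of the corrections lie from +3.4 kcal/mol to +5.6 kcal/mol; for a step whose class is not counted, that gives: electronic reaction energy plus 4.5 kcal/mol, margin 1.1 kcal/mol. That count is mostly of cycloadditions, though, and a whole class of any kind can lie outside its margin. Within the class, over 239 counted steps, the correction has its median at +3.7 kcal/mol; +3.4 kcal/mol to +3.9 kcal/mol holds four of five; this step lies inside that range. With the class known, add 3.7 kcal/mol to a further step's electronic reaction energy to get the one with zero-point energy, with a margin of 0.3 kcal/mol, that range's farthest reach from its median; the two margins come from how far the corrections scatter; the error of the level itself is in neither. Here the rule by the count of molecules yields -67.2 kcal/mol and the calculation -68.2 kcal/mol: a gap of 1.0 kcal/mol, inside that rule's margin of 1.1 kcal/mol. With the class known, -71.7 kcal/mol plus 3.7 kcal/mol comes to -68.0 kcal/mol, which leaves 0.2 kcal/mol to the computed -68.2 kcal/mol, inside the class's margin of 0.3 kcal/mol; on this step the class's rule is the closer of the two.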